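What could the forecaster see, and what could it not? It had the drawn reaction, `C[N:6]=[N+:9]=[N-:7].CN(C)[CH:3]=[CH2:1]>>CN(C)[C@H:3]1[N:6](C)[N:9]=[N:7][CH2:1]1`, with the bonds that change, the level and the medium, and it had no number of the calculation. The step drawn here, read from left to right, is a 1,3-dipolar cycloaddition of an azide to an alkene. Partner A is `C[N:6]=[N+:9]=[N-:7]`, which bears N6, N7 and N9, and partner B is `[CH2:1]=[CH:3]N(C)C`, which bears C1 and C3.

The drawing settles several things. N6 carries a methyl group, N7 is the bare end of the chain of three nitrogens, and N9 stands in the middle. C3 carries the dimethylamino group and C1 is the methylene end. Two bonds form, N6-C3 and N7-C1, and the product `CN(C)[C@@H:3]1[CH2:1][N:7]=[N:9][N:6]1C` holds a ring of five atoms: C3, N6, N9, N7 and C1. What the drawing leaves open is how far each new bond has come at the transition state, how high the climb is, and where along the path that state stands.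

The forecaster reasoned that the dimethylamino group pushed electron density onto C1. It concluded that C1 would be the nucleophilic end and C3 the electrophilic end. It argued, mistakenly, that the azide orbital accepting this density had its largest coefficient on N6, when that orbital is in fact larger on the bare end, N7. From that mistaken premise the forecaster inferred that C1 would seek N6, and that the pairing as drawn was the electronically less favoured one. It pictured the methylated N6 approaching the carbon with the dimethylamino group, and it judged that this approach should add to the cost. The forecaster expected both points to raise the barrier, and it put a single figure on that barrier. The bond from C1 to N7 was expected to be the advanced one, and N6-C3 should stay long. It guessed a distance for each of the two. It reasoned that two pi bonds became two sigma bonds, and that the step should therefore release energy. The forecaster concluded that the transition state should be early.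

What has to be known first is whether one saddle point connects the two sides. The calculation locates a transition state with a single imaginary frequency of 359i cm-1, and the path runs in one stage.

What is the distance at the C3 end? The optimised structure has an N6-C3 distance of 2.41 Å at the transition state. The forecast of 2.50 Å for N6-C3 is 0.09 Å longer than the calculated value and counts as a hit. And at the C1 end, where N7 arrives? The same structure has an N7-C1 distance of 1.93 Å. Turning to this distance, the forecast of 2.10 Å for N7-C1 is 0.17 Å longer than the calculated value. What is the end point for these two distances? The path closes with an N6-C3 distance of 1.48 Å at the product end of the path and an N7-C1 distance of 1.48 Å.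

A distance says how close two atoms stand; how much bond exists there is a separate question. By bond order is meant the Wiberg bond order in the IAO basis, by charge the IAO charge, at B3LYP-D3(BJ)/def2-SVP. The transition state carries a bond order of 0.19 for N6-C3 at the transition state and a bond order of 0.50 for N7-C1. How far has each new bond come? N6-C3 has covered 21% of the way to its product bond order, and N7-C1 has covered 50% of the way to its product bond order. On average the two forming bonds stand at 35% of their change in bond order. The calculation also assigns a synchronicity of 0.58 at the transition state. Where, then, does the transition state stand on the path? The blind forecast that the transition state would be early holds: the transition state is early.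

Which atoms carry the motion across the saddle? Of the stretching of the two forming bonds in the imaginary mode, N6-C3 makes up 15%, and of the stretching of the two forming bonds in the imaginary mode, N7-C1 makes up 85%. And the bonds already present in the partners? The transition state has a bond order of 1.42 for N6-N9 at the transition state, a bond order of 1.39 for C3-C1 and a bond order of 1.93 for N9-N7.

Only now can the question of cost be put. What follows is electronic energy at ωB97M-V/def2-TZVP on geometries from B3LYP-D3(BJ)/def2-SVP in the gas phase wherever nothing else is named, with each barrier counted from the separated molecules. What does deforming each partner require? The electronic distortion energy of partner A at B3LYP-D3(BJ)/def2-SVP in the gas phase, 25.8 kcal/mol, is larger than that of partner B, 7.1 kcal/mol. What comes back once the deformed partners meet? The calculation has an electronic interaction energy of -22.3 kcal/mol between the two distorted partners at the transition state at B3LYP-D3(BJ)/def2-SVP in the gas phase. The step as a whole comes with a -29.1 kcal/mol reaction energy in electronic energy between the separate, relaxed molecules of the two sides at ωB97M-V/def2-TZVP//B3LYP-D3(BJ)/def2-SVP in the gas phase. Last, how high is the barrier, and how much does the figure depend on the method? With the saddle point and the minima on both sides kept as optimised at B3LYP-D3(BJ)/def2-SVP, the barrier in electronic energy above the separated molecules in the gas phase comes to 10.5 kcal/mol at B3LYP-D3(BJ)/def2-SVP, 13.9 kcal/mol at B3LYP-D3(BJ)/def2-TZVP, 18.9 kcal/mol at M06-2X/def2-TZVP, 13.1 kcal/mol at PBE0-D3(BJ)/def2-TZVP and 16.7 kcal/mol at ωB97M-V/def2-TZVP. The blind forecast of 21.0 kcal/mol for the barrier in electronic energy above the separated molecules at ωB97M-V/def2-TZVP//B3LYP-D3(BJ)/def2-SVP in the gas phase lies 4.3 kcal/mol over the calculated value.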